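`[H]/N=C(/C[CH2:8][CH2:5][OH:1])[CH:2]=[O:9]`

The bonds to look at are C8-C2, O9-H1, C5-C8 and O1-H1, in the reaction `[H]/N=C(/C[CH2:8][CH2:5][OH:1])[CH:2]=[O:9]>>[O:1]=[CH2:5].[H]/N=C1/C[CH2:8][CH:2]1[OH:9]`. In this step, as in every member of its class, a carbon-carbon bond forms, a hydrogen-oxygen bond forms, a carbon-carbon bond breaks, a hydrogen-oxygen bond breaks, a carbon-oxygen single bond becomes a double bond and a carbon-oxygen double bond becomes a single bond; the members are steps that start from one molecule, all from two public data sets and recomputed here. Membership goes by the changing bonds and by which of them share an atom, not by what else the molecule bears; the largest member has 10 non-hydrogen atoms. The starting material is one open chain built on an imine carbon, which is double-bonded to a nitrogen bearing one hydrogen. On one side, that carbon carries the aldehyde group, with C2 bearing one hydrogen and double-bonded to O9. On the other side it carries a methylene group joined to C8, and C8 is joined to C5. Both C8 and C5 bear two hydrogens, and C5 also bears the hydroxyl oxygen O1 with its hydrogen H1. In this one step, C5-C8 breaks and C8-C2 forms, while O1-H1 breaks and O9-H1 forms. C2-O9 drops to a single bond and C5-O1 rises to a double bond. At the saddle point, the reacting atoms C5, C8, C2, O9, H1 and O1 form a ring of six atoms. C5 and O1 end up in formaldehyde, `[CH2:5]=[O:1]`. The other product, `[H]/N=C1/C[CH2:8][CH:2]1[OH:9]`, has a new four-membered carbon ring, and its C2 now bears a hydroxyl group, O9 with the former H1. The geometries come from B3LYP-D3(BJ)/def2-SVP; the barriers, electronic energies in the gas phase, count from the minimum at the reactant end of the path. This step's barrier is 72.0 kcal/mol at B3LYP-D3(BJ)/def2-SVP and 77.2 kcal/mol at ωB97M-V/def2-TZVP: it moves by +5.2 kcal/mol. Over 178 steps of the class, computed alike, that change has a median of +4.3 kcal/mol; its middle eight tenths run from +1.9 kcal/mol to +7.0 kcal/mol: this step lies inside that span. The rule to carry over to a next step of this class computed alike: barrier at B3LYP-D3(BJ)/def2-SVP plus the class's median gives the barrier at ωB97M-V/def2-TZVP, within 2.7 kcal/mol for eight of ten or more of the steps counted. This step's own two misses: 5.2 kcal/mol with nothing added, 0.9 kcal/mol with the median added (76.3 kcal/mol against 77.2 kcal/mol); the second is within the allowance. This step is one of the 178 steps counted.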